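The step as drawn is `C[C@H:4]1[CH:6]=[C:9](c2ccccc2F)[CH2:7][C:1](=O)[O:3]1>>C/[CH:4]=[CH:6]\[C:9](c1ccccc1F)=[CH2:7].O=[C:1]=[O:3]`. The step drawn here, read from left to right, is a retro-hetero-Diels-Alder loss of carbon dioxide from a 3,6-dihydro-2-pyranone to a diene.

C4 carries a methyl group and one hydrogen, and it is bonded to the ring oxygen O3 and to the alkene carbon C6. C6 carries one hydrogen and is doubly bonded to C9, which bears a phenyl ring with a fluorine on the carbon ortho to the point of attachment. C9 is also bonded to C7, a methylene carbon, and C7 is bonded to C1, the carbonyl carbon of the ester group. C1 holds the carbonyl oxygen and is bonded to O3, which gives a six-membered ring. C4 is the one stereocentre drawn in the reactant.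

Two single bonds of that ring break: C7-C1 and C4-O3. The fragment made of C1, O3 and the carbonyl oxygen leaves as carbon dioxide, and in it O3-C1 rises to a double bond. In the carbon chain left behind, C7-C9 rises to a double bond, C6-C4 rises to a double bond, and C9-C6 drops to a single bond. The diene ends in a methylene group at C7 and in the methyl-bearing C4, and its C6-C4 double bond is drawn cis, with the methyl group and C9 on the same side.

Every barrier here is an electronic energy at B3LYP-D3(BJ)/def2-SVP; no structure was relaxed in a solvent model: each such model acts on the gas-phase geometries as they are; every barrier is taken from the reactant at its lowest located minimum. For this step the calculation gives a barrier of 40.4 kcal/mol in the gas phase and of 38.9 kcal/mol in a conductor-like polarizable continuum model of toluene; that makes a shift of -1.5 kcal/mol. Looking at all 493 counted steps of this class, eight of ten shifts lie from -2.2 kcal/mol to -0.4 kcal/mol, around a median of -1.2 kcal/mol; this step is one of the counted; it lies within that span. Where a further step of this class comes in, the class's rule gives that step's barrier in the conductor-like model of toluene as the one in the gas phase less 1.2 kcal/mol, plus or minus 1.0 kcal/mol, the farthest that the span runs from its median; what the margin covers is the shift's spread among the counted steps, not a model's error; with 1.0 kcal/mol of margin on 1.2 kcal/mol, eight cases of ten share the sign of the shift, while its size runs from -2.2 kcal/mol to -0.4 kcal/mol. This step's barrier by the rule is 40.4 kcal/mol less 1.2 kcal/mol, which is 39.2 kcal/mol, while the conductor-like model of toluene gives 38.9 kcal/mol, a distance of 0.3 kcal/mol, inside the margin; without the 1.2 kcal/mol of the rule the gap is 1.5 kcal/mol.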